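`COC(=O)[N-:6][N+:1](C)=[CH2:9].N#CC[C:2]#[CH:4]>>COC(=O)[N:6]1[N:1](C)[CH2:9][C:2](CC#N)=[CH:4]1`

`CCC(=O)[N-:6][N+:1](C)=[CH2:9].N#CC[C:2]#[CH:4]>>CCC(=O)[N:6]1[N:1](C)[CH2:9][C:2](CC#N)=[CH:4]1`

The two reactions drawn here belong to one class: read from left to right, each is a 1,3-dipolar cycloaddition of an azomethine imine to an alkyne.

The alkyne is common to both reactions: a terminal alkyne whose internal carbon C2 carries a cyanomethyl group and whose end carbon C4 carries hydrogen. Common too is the reacting core of the azomethine imine, a chain of three atoms: the methylene carbon C9 is double-bonded to N1, which bears a methyl group and a formal positive charge, and N1 is bonded to N6, which bears a formal negative charge. In the methoxy member and the ethyl member alike, two bonds form, C9-C2 and N6-C4. C9-N1 drops to a single bond, and C2-C4, triple in the alkyne, becomes a double bond. The one change lies in the acyl group on N6. Its carbonyl carbon is bonded to N6 and stands outside the reacting atoms. The methoxy member carries a methoxy group on this carbon, and the ethyl member an ethyl group. Either group sits on the carbon next to N6, two bonds from that reacting atom. Each product is a five-membered ring of two adjacent nitrogens and three carbons, with one carbon-carbon double bond, and it keeps the cyanomethyl, methyl and acyl groups as substituents.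

Both members' barriers are counted from the separated molecules; the numbers compared are electronic energies in the gas phase; at 1.0 kcal/mol or less a gap counts as too close to call; each structure is the one optimised at B3LYP-D3(BJ)/def2-SVP, whatever the level of its energy.

For the methoxy member the barrier at M06-2X/def2-TZVP is 5.8 kcal/mol, for the ethyl member it is 12.3 kcal/mol: the two lie 6.5 kcal/mol apart, and the methoxy member has the lower barrier.

At ωB97M-V/def2-TZVP one finds a barrier of 4.8 kcal/mol for the methoxy member and of 11.8 kcal/mol for the ethyl member: the methoxy member has the lower barrier, by 7.0 kcal/mol.

Between M06-2X/def2-TZVP and ωB97M-V/def2-TZVP the two barriers move by -1.0 kcal/mol (the methoxy member) and -0.5 kcal/mol (the ethyl member); the gap between the two, counted as the ethyl member's barrier less the methoxy member's, changes from +6.5 kcal/mol to +7.0 kcal/mol, by 0.5 kcal/mol.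

Across 79 counted pairs of 92 reactions in this class, barriers move by 0.9 kcal/mol in the median, gaps by 0.2 kcal/mol, each taken without its sign; in eight of ten pairs the gap moves by 0.3 kcal/mol at most; where the gap is called at M06-2X/def2-TZVP, in 59 pairs, the order holds at ωB97M-V/def2-TZVP in 59, turns in none and is too close to call in none; the count takes in this pair too.

For a further pair of this class, the gap at M06-2X/def2-TZVP carries over to ωB97M-V/def2-TZVP as it is, within 0.3 kcal/mol in eight cases of ten; a single barrier is another matter: its median move, 0.9 kcal/mol, is at least twice the gap's, 0.2 kcal/mol; these numbers are on the change of level alone, not on how true either level is.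

Worked on this pair: a move of 0.5 kcal/mol, beyond the allowance of 0.3 kcal/mol; and the order stands: the lower barrier is the methoxy member's at M06-2X/def2-TZVP and at ωB97M-V/def2-TZVP.

How often such an estimate holds was counted on some computed cases of the class; for further cases it may hold less often.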